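Question: when the allyl aryl ether `[CH2:5]=[CH:3][CH2:7][O:2][c:6]1ccc[c:9](OC(F)(F)F)[cH:10]1` turns into the ring ketone `C=CC[C@@H]1C(=O)C=CC=C1OC(F)(F)F`, which bonds change, where on the path does the transition state lie, and do the bonds change together or one after the other?

In the reactant, the benzene ring carries two oxygen substituents. C6 bears O2, the ether oxygen of the allyl chain, and C9 bears the trifluoromethoxy group. C10, a ring carbon with one hydrogen, lies between them and is bonded to both C6 and C9. The allyl chain runs from O2 to the methylene carbon C7, then to C3, and ends in the methylene end C5, with a double bond between C3 and C5.

In the product, the ring is still six-membered. C10 now holds its hydrogen, C6, C9 and the chain through C5. C6 carries O2 as a carbonyl oxygen, the trifluoromethoxy group stays on C9, and the chain ends in a double bond between C3 and C7.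

Reading the two drawings against each other gives the list of changes. C10-C5 forms and O2-C7 breaks. C6-O2 rises to a double bond, and C7-C3 rises to a double bond. C3-C5 drops to a single bond, C10-C6 drops to a single bond, and C9-C10 drops to a single bond.

The step drawn here, read from left to right, is a Claisen-type [3,3]-sigmatropic rearrangement of an allyl vinyl or allyl aryl ether, sulfide or amine.

At the transition state, six of the seven labelled atoms form a ring with the shape of a boat, and C9-C10 lies outside that ring.

Two matters stay open. Where on the path does the transition state lie? And do C10-C5 and O2-C7 change together or one after the other?

For all energies here, barriers are counted from the minimum at the reactant end of the path; unless something else is named they are given in electronic energy, in the gas phase, at B3LYP-D3(BJ)/def2-SVP. For the bonds, the bond orders are of Wiberg's kind, in the IAO basis.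

The two bonds to watch are C10-C5, between the ring carbon and the chain end, and O2-C7, between the ether oxygen and the chain. At 4% of the stretch of the path in which the bonds change the electronic energy at B3LYP-D3(BJ)/def2-SVP in the gas phase is 16.5 kcal/mol above the minimum at the reactant end of the path, with C10-C5 at 2.67 Å (bond order 0.03), O2-C7 at 1.55 Å (0.84).

The next place to look is the top of the energy profile, with the same two bonds in view. At 55% of that stretch the energy is 36.5 kcal/mol, with C10-C5 at 2.26 Å (bond order 0.34), O2-C7 at 2.19 Å (0.26).

As for its place on the path, the transition state comes at 55% of the stretch of the path in which the bonds change, and judged by how far the bond changes have come, the transition state is central. In the calculation, the climb to this point comes out as a barrier of 36.5 kcal/mol in electronic energy above the minimum at the reactant end of the path at B3LYP-D3(BJ)/def2-SVP in the gas phase, beside a barrier of 44.3 kcal/mol in electronic energy above the minimum at the reactant end of the path at ωB97M-V/def2-TZVP//B3LYP-D3(BJ)/def2-SVP in the gas phase.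

That leaves the sequence of the two bonds. Here, along the path C10-C5 lags behind O2-C7. In figures, O2-C7 reaches half of its change at 37% of the stretch of the path in which the bonds change, and C10-C5 reaches half of its change at 65% of that stretch.

What remains to look at is the other side of the saddle point, again through the same two bonds. At 96% of the stretch of the path in which the bonds change the electronic energy at B3LYP-D3(BJ)/def2-SVP in the gas phase is 23.7 kcal/mol above the minimum at the reactant end of the path, with C10-C5 at 1.72 Å (bond order 0.84), O2-C7 at 2.52 Å (0.03).

At 96% of that stretch the path is not yet at its end: the energy there lies 13.2 kcal/mol above the minimum at the product end of the path.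

The calculation finds a 10.5 kcal/mol reaction energy in electronic energy between the minima at the two ends of the path at B3LYP-D3(BJ)/def2-SVP in the gas phase.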